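Right, I start from what is drawn: `COC(=O)C[N:3]=[C:2]=[N:10]C.C[C:9](=[O:4])[OH:8]>>COC(=O)C[NH:3]/[C:2](=[N:10]/C)[O:4][C:9](C)=[O:8]`. C2 is the central carbon of the carbodiimide, flanked by N3 and N10. N3 carries a methylene group, and that methylene carries the methyl ester group. N10 carries a methyl group. In the acid, C9 bears a methyl group, O4 is the carbonyl oxygen, and O8 holds H8.

Now I commit to the changes. N3-H8 forms and C2-O4 forms. O8-H8 breaks. C9-O8 rises to a double bond. O4-C9 drops to a single bond, and so does N3-C2.

The step drawn here, read from left to right, is an addition of a carboxylic acid to a carbodiimide over a ring of six, giving the O-acylisourea.

I take the saddle point and the minima on both sides as optimised at B3LYP-D3(BJ)/def2-SVP. Every other level is a single point on those geometries. So I have my questions. How high is the barrier at each level? What is the reaction energy at each level? How far does each other level stand from the level of the geometry?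

For all that comes, energies are given in electronic energy at B3LYP-D3(BJ)/def2-SVP in the gas phase, unless something else is named, and a barrier is counted from the separated molecules.

I begin with the level of the geometry, where the calculation finds a barrier in electronic energy above the separated molecules at B3LYP-D3(BJ)/def2-SVP in the gas phase that comes to 2.1 kcal/mol. Next I take the level that keeps the basis set, and the single point delivers a barrier in electronic energy above the separated molecules at B3LYP/def2-SVP//B3LYP-D3(BJ)/def2-SVP in the gas phase that comes to 6.8 kcal/mol. Then I change the basis set, and I have a barrier in electronic energy above the separated molecules at B3LYP/6-31G(d)//B3LYP-D3(BJ)/def2-SVP in the gas phase that comes to 8.1 kcal/mol.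

Now the two sides of the step. I start again from the level of the geometry, with a reaction energy in electronic energy between the separate, relaxed molecules of the two sides at B3LYP-D3(BJ)/def2-SVP in the gas phase that comes to -21.0 kcal/mol. The next level gives a reaction energy in electronic energy between the separate, relaxed molecules of the two sides at B3LYP/def2-SVP//B3LYP-D3(BJ)/def2-SVP in the gas phase that comes to -16.0 kcal/mol. The third level comes out with a reaction energy in electronic energy between the separate, relaxed molecules of the two sides at B3LYP/6-31G(d)//B3LYP-D3(BJ)/def2-SVP in the gas phase that comes to -16.3 kcal/mol.

That leaves the shifts in the barrier, and I keep the same order of levels. For the level with the same basis set, in electronic energy in the gas phase, the change from B3LYP-D3(BJ)/def2-SVP to B3LYP/def2-SVP//B3LYP-D3(BJ)/def2-SVP raises the barrier, counted from the separated molecules, by 4.7 kcal/mol. For the remaining level, in electronic energy in the gas phase, the change from B3LYP-D3(BJ)/def2-SVP to B3LYP/6-31G(d)//B3LYP-D3(BJ)/def2-SVP raises the barrier, counted from the separated molecules, by 6.0 kcal/mol. Outside that comparison, ωB97M-V/def2-TZVP, which benchmarks usually find more accurate, gives this step a barrier of 8.3 kcal/mol on the same geometries.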